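Faced with the drawing alone, the forecaster thought first about which ends of the two molecules would meet. The step as drawn is `COC(=O)[C:7]1=[CH:5][CH:6]=[CH:4]C1.FC(F)[CH:8]=[O:9]>>COC(=O)[C@@:7]12C[C@@H:4]([CH:6]=[CH:5]1)[C@@H:8](C(F)F)[O:9]2`. The step drawn here, read from left to right, is a hetero-Diels-Alder reaction of a diene with a heterodienophile. Partner A is `COC(=O)[C:7]1=[CH:5][CH:6]=[CH:4]C1`, which bears C4, C5, C6 and C7, and partner B is `[O:9]=[CH:8]C(F)F`, which bears C8 and O9.

The five-membered ring of partner A carries the ester group on C7 and only hydrogen on C4, and C8 of partner B carries the difluoromethyl group. The new bonds are C4-C8 and C7-O9, and C8-O9 drops to a single bond. In the ring, C4-C6 and C5-C7 drop to single bonds while C6-C5 rises to a double bond.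

The forecaster mistook C4 for the more nucleophilic end of the diene, though the ester on C7 makes C4 the electrophilic end. It thought the difluoromethyl group would make C8 strongly electrophilic. On that mistaken picture of the diene, the forecaster expected the oxygen end to be the poorer partner for C7, supposing that the ester would leave C7 electron-poor, though C4 and C5 are probably the more depleted carbons. It therefore expected C4-C8 to be clearly the shorter of the two new contacts at the transition state. The forecaster also expected the ester to deactivate the diene. It reasoned that the electrophilic carbonyl group would pull the other way and that the barrier would settle between the two. The forecaster judged that the transition state would be central overall.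

Now for the calculated structure. The reacting atoms form a ring of six atoms at the transition state, in the endo arrangement, with the ester carbonyl group s-cis to the C5-C7 double bond. The saddle point has a single imaginary frequency of 451i cm-1. C4-C8 makes up 71% of the stretching of the two forming bonds in the imaginary mode, and C7-O9 makes up 29% of the stretching of the two forming bonds in the imaginary mode. The path runs in one stage.

Start with the carbon-carbon contact, where the optimised structure has a C4-C8 distance of 1.90 Å at the transition state. The forecast of 2.05 Å for C4-C8 turned out 0.15 Å too long, which counts as a hit. On the oxygen side the structure shows a C7-O9 distance of 2.15 Å. The forecast of 2.45 Å for C7-O9 turned out 0.30 Å too long. For scale, the path ends with a C4-C8 distance of 1.56 Å at the product end of the path and a C7-O9 distance of 1.46 Å.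

How far have the bonds come in electronic terms? Bond orders are Wiberg bond orders in the IAO basis and charges are IAO charges, at B3LYP-D3(BJ)/def2-SVP. The new bonds show C4-C8 with a bond order of 0.54 at the transition state and C7-O9 with a bond order of 0.29. Around the ring the calculation has C6-C5 with a bond order of 1.47, C4-C6 with a bond order of 1.30 and C5-C7 with a bond order of 1.39, and the carbonyl group has C8-O9 with a bond order of 1.40. C4-C8 has covered 57% of the way to its product bond order, and C7-O9 has covered 32% of the way to its product bond order. The pair shows a synchronicity of 0.72 at the transition state. On average the two forming bonds stand at 44% of their change in bond order at the transition state. The blind forecast that the transition state would be central holds: the transition state is central.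

Electrons move between the partners on the way: partner A has given up 0.29 e of charge at the transition state, and partner B has taken up 0.29 e of charge at the transition state.

Next comes the price of getting there. What follows is electronic energy at M06-2X/def2-TZVP on geometries from B3LYP-D3(BJ)/def2-SVP in the gas phase, with each barrier counted from the separated molecules, wherever nothing else is named. Reshaping the two molecules has its cost, and the electronic distortion energy of partner A at B3LYP-D3(BJ)/def2-SVP in the gas phase, 22.1 kcal/mol, is larger than that of partner B, 16.8 kcal/mol. Against that cost stands an electronic interaction energy of -26.8 kcal/mol between the two distorted partners at the transition state at B3LYP-D3(BJ)/def2-SVP in the gas phase.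

For the step as a whole the calculation has a reaction energy of -12.2 kcal/mol between the separate, relaxed molecules of the two sides, in electronic energy at M06-2X/def2-TZVP//B3LYP-D3(BJ)/def2-SVP in the gas phase.

The climb itself comes in two figures. The first is a barrier that comes to 12.0 kcal/mol above the separated molecules, in electronic energy at B3LYP-D3(BJ)/def2-SVP in the gas phase. Then comes a barrier that comes to 17.1 kcal/mol above the separated molecules, in electronic energy at M06-2X/def2-TZVP//B3LYP-D3(BJ)/def2-SVP in the gas phase. The blind forecast of 24.0 kcal/mol for the barrier in electronic energy above the separated molecules at M06-2X/def2-TZVP//B3LYP-D3(BJ)/def2-SVP in the gas phase turned out 6.9 kcal/mol too high.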